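The hydrogen member: `C[C@@:4]12CC[C@@H:5]([CH:9]=[N:1]1)[N:6]=[N:8]2>>C[C:4]1=[N:1][CH:9]=[CH:5]CC1.[N:6]#[N:8]`

The pentafluoroethyl member: `C[C@@:4]12[C@@H](C(F)(F)C(F)(F)F)C[C@@H:5]([CH:9]=[N:1]1)[N:6]=[N:8]2>>C[C:4]1=[N:1][CH:9]=[CH:5]C[C@@H]1C(F)(F)C(F)(F)F.[N:6]#[N:8]`

Read from left to right, both reactions drawn here are of one class: each is a retro-Diels-Alder loss of dinitrogen from the bridged adduct of an azine and an alkene or allene.

Same in both: the bicyclic core and everything that happens to it. In the hydrogen member and the pentafluoroethyl member alike, the bridgeheads are C4 and C5, joined by three bridges of two atoms each. One bridge is N8 and N6, doubly bonded to each other, with N8 on C4 and N6 on C5. The second is N1 and C9, also doubly bonded, with N1 on C4 and C9 on C5. The third is a two-carbon chain. C4 carries a methyl group and C5 a hydrogen.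

C4-N8 breaks and N6-C5 breaks; no new link between separate atoms forms. The rest is a reshuffling of bond orders: N8-N6 rises to a triple bond, C4-N1 rises to a double bond, C5-C9 rises to a double bond, and C9-N1 drops to a single bond.

The products are dinitrogen and a six-membered ring holding one nitrogen and two double bonds. Its ring atoms are C4, N1, C9, C5 and the two carbons of the chain, and the methyl group stays on C4.

The one change is on the chain. Its carbon bonded to C4 has two hydrogens in the hydrogen member; in the pentafluoroethyl member, a pentafluoroethyl group replaces one of them. The group therefore stands next to C4, an atom that gives up a bond, and a methylene separates its carbon from C5. It keeps that position in the product ring.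

No lower barrier is named where the two lie within 1.0 kcal/mol; every barrier below is an electronic energy at B3LYP-D3(BJ)/def2-SVP; both members' barriers are counted from the reactant at its lowest located minimum; both media use one set of geometries, optimised in the gas phase.

In the gas phase the calculation gives 7.1 kcal/mol for the hydrogen member and 6.1 kcal/mol for the pentafluoroethyl member; at 1.0 kcal/mol apart the two are too close to call.

The hydrogen member comes to a barrier of 8.9 kcal/mol in a conductor-like polarizable continuum model of acetonitrile, the pentafluoroethyl member to one of 7.8 kcal/mol: the two lie 1.1 kcal/mol apart, and the pentafluoroethyl member has the lower barrier.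

Between the gas phase and the conductor-like model of acetonitrile the two barriers move by +1.8 kcal/mol (the hydrogen member) and +1.7 kcal/mol (the pentafluoroethyl member); with its sign, as the pentafluoroethyl member's barrier less the hydrogen member's, the gap reads -1.0 kcal/mol and then -1.1 kcal/mol: a move of 0.1 kcal/mol.

Among 416 counted pairs that 385 reactions of the class form, the median size of a barrier's move is 1.7 kcal/mol, that of a gap's move 0.1 kcal/mol; 0.3 kcal/mol or less is the move of eight gaps in ten; of the 71 pairs with a called gap in the gas phase the order is the same in the conductor-like model of acetonitrile for 44, the other way round for none and too close to call for 27; this pair is one of those counted.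

Turning to a further pair of the class, what the gap is in the gas phase serves as the estimate in the conductor-like model of acetonitrile, and eight of ten stay within 0.3 kcal/mol of that; a barrier by itself moves by 1.7 kcal/mol in the median, at least twice as far as a gap (0.1 kcal/mol); these numbers are on the change of medium alone, not on how true the continuum model is.

This pair's gap moves by 0.1 kcal/mol, within the allowance of 0.3 kcal/mol; too close to call in the gas phase, the pair's order is called in the conductor-like model of acetonitrile: the pentafluoroethyl member has the lower barrier.

How often such an estimate holds was counted on some computed cases of the class; for further cases it may hold less often.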